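Two kinds of group frame the reaction `N#CC[C:8]#[N+:5][S-:6].C1CC[C:7](=[O:4])C1>>N#CC[C:8]1=[N:5][S:6][O:4][C:7]12CCCC2`: a methylene group bearing a cyano group stands on C8, and two ring methylene groups flank the carbonyl carbon C7. Of the two molecules, partner A is `N#CC[C:8]#[N+:5][S-:6]`, which bears N5, S6 and C8, and partner B is `[O:4]=[C:7]1CCCC1`, which bears O4 and C7. The ring of partner B has five members. In the product the new ring runs through C8, N5, S6, O4 and C7, and C7 also stays in the old ring. As drawn, from left to right, this step is a 1,3-dipolar cycloaddition of a nitrile sulfide to a carbonyl group. This way round is computed here as a rival to the other one; whether partners of these two kinds take it in an experiment is not said here.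

Two bonds must form, C8-C7 and S6-O4. C8-N5 is drawn triple on the left and double on the right, and C7-O4 drops to a single bond. How many stages does the path have, and how far has each bond come at its saddle point? Which partner gives electrons? What does it cost to bend each partner into shape?

Along the path the bonds change in one stage. The optimised saddle point has C8-C7 at 2.02 Å and S6-O4 at 2.43 Å at the transition state. The ring closure ends with C8-C7 measuring 1.53 Å at the product end of the path and S6-O4 measuring 1.71 Å. To put the progress of the bonds on a scale, bond orders are Wiberg bond orders in the IAO basis and charges are IAO charges, at B3LYP-D3(BJ)/def2-SVP. C8-C7 has covered 43% of the way to its product bond order at the transition state, and S6-O4 has covered 32% of the way to its product bond order. The two drawn multiple bonds show a C8-N5 bond order of 2.03 and a C7-O4 bond order of 1.53. The two forming bonds have made 38% of their change in bond order on average, and the transition state is early.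

As for the direction of electron flow, partner A has given up 0.18 e of charge at the transition state, and partner B has taken up 0.18 e of charge at the transition state. Within partner A, the calculation places a charge of -0.11 e on S6 at the reactant end of the path and a charge of 0.27 e on S6 at the transition state.

How high is the climb? For the energies, unless something else is named, an energy here is an enthalpy at ωB97M-V/def2-TZVP on geometries from B3LYP-D3(BJ)/def2-SVP in the gas phase, and a barrier is counted from the complex of the two partners. The calculation gives a barrier in enthalpy above the complex of the two partners at ωB97M-V/def2-TZVP//B3LYP-D3(BJ)/def2-SVP in the gas phase that comes to 31.7 kcal/mol.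

What is the price of bending the partners into shape? The electronic distortion energy of partner A at B3LYP-D3(BJ)/def2-SVP in the gas phase, 20.9 kcal/mol, is larger than that of partner B, 15.2 kcal/mol. The 20.9 kcal/mol of electronic energy to distort partner A, the 15.2 kcal/mol of electronic energy to distort partner B and the electronic interaction energy of -19.2 kcal/mol between them add up to the barrier of 16.9 kcal/mol in electronic energy above the separated molecules at B3LYP-D3(BJ)/def2-SVP in the gas phase.

Where does the step end? It closes with a -16.4 kcal/mol reaction energy in enthalpy between the minima at the two ends of the path at ωB97M-V/def2-TZVP//B3LYP-D3(BJ)/def2-SVP in the gas phase.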